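In `C[C:7]#[N+:9][O-:2]` a methyl group sits on C7, one end of the C7-N9 triple bond, and O2 is bonded to N9; O2 bears the negative formal charge and N9 the positive one. In `[CH:3]#[C:4]COC` a methoxymethyl group sits on C4, while C3, the other carbon of the triple bond, bears one hydrogen. The step is drawn as `C[C:7]#[N+:9][O-:2].COC[C:4]#[CH:3]>>COC[c:4]1[o:2][n:9][c:7](C)[cH:3]1`. The step drawn here, read from left to right, is a 1,3-dipolar cycloaddition of a nitrile oxide to an alkyne. Two bonds form, C7-C3 and O2-C4. They close a ring of five atoms in the drawn product, with the methyl group on C7, the methoxymethyl group on C4 and the hydrogen on C3, the carbon between them. O2 and N9 stand next to each other in that ring.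

The saddle point between the two sides was located at B3LYP-D3(BJ)/def2-SVP, and the reacting atoms form a ring of five atoms there. The minima on both sides were optimised at that level too, and every other level named below is a single point on those structures. How high does the saddle point stand above the separated molecules at each level? What reaction energy does each level assign to the step? How far does each barrier lie from the value at the geometry's own level?

The setting, unless another is named: electronic energy, B3LYP-D3(BJ)/def2-SVP, the gas phase, with a barrier measured from the separated molecules. The optimised structures give a 9.3 kcal/mol barrier above the separated molecules, in electronic energy at B3LYP-D3(BJ)/def2-SVP in the gas phase. The first single point yields a 12.5 kcal/mol barrier above the separated molecules, in electronic energy at M06-2X/6-31G(d)//B3LYP-D3(BJ)/def2-SVP in the gas phase. The second yields a 15.9 kcal/mol barrier above the separated molecules, in electronic energy at M06-2X/def2-TZVP//B3LYP-D3(BJ)/def2-SVP in the gas phase. Moving on to the third, the calculation finds a 9.4 kcal/mol barrier above the separated molecules, in electronic energy at PBE0-D3(BJ)/def2-SVP//B3LYP-D3(BJ)/def2-SVP in the gas phase. The fourth completes the series with an 11.0 kcal/mol barrier above the separated molecules, in electronic energy at PBE0-D3(BJ)/def2-TZVP//B3LYP-D3(BJ)/def2-SVP in the gas phase.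

The other end of the step is the product `COCc1cc(C)no1`. Between it and the two reactants, the optimised minima give a reaction energy of -82.6 kcal/mol between the separate, relaxed molecules of the two sides, in electronic energy at B3LYP-D3(BJ)/def2-SVP in the gas phase. The single points on those minima, in the same sequence, begin with a reaction energy of -89.4 kcal/mol between the separate, relaxed molecules of the two sides, in electronic energy at M06-2X/6-31G(d)//B3LYP-D3(BJ)/def2-SVP in the gas phase. Next comes a reaction energy of -80.6 kcal/mol between the separate, relaxed molecules of the two sides, in electronic energy at M06-2X/def2-TZVP//B3LYP-D3(BJ)/def2-SVP in the gas phase. The third entry is a reaction energy of -90.3 kcal/mol between the separate, relaxed molecules of the two sides, in electronic energy at PBE0-D3(BJ)/def2-SVP//B3LYP-D3(BJ)/def2-SVP in the gas phase. The fourth is a reaction energy of -86.3 kcal/mol between the separate, relaxed molecules of the two sides, in electronic energy at PBE0-D3(BJ)/def2-TZVP//B3LYP-D3(BJ)/def2-SVP in the gas phase.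

That leaves the barriers, each set against the geometry's own level. For the first single point, going from B3LYP-D3(BJ)/def2-SVP to M06-2X/6-31G(d)//B3LYP-D3(BJ)/def2-SVP, in electronic energy in the gas phase, raises the barrier, counted from the separated molecules, by 3.2 kcal/mol. For the second, going from B3LYP-D3(BJ)/def2-SVP to M06-2X/def2-TZVP//B3LYP-D3(BJ)/def2-SVP, in electronic energy in the gas phase, raises the barrier, counted from the separated molecules, by 6.6 kcal/mol. For the third, going from B3LYP-D3(BJ)/def2-SVP to PBE0-D3(BJ)/def2-SVP//B3LYP-D3(BJ)/def2-SVP, in electronic energy in the gas phase, moves the barrier, counted from the separated molecules, by 0.1 kcal/mol: the two values count as about the same. For the fourth, going from B3LYP-D3(BJ)/def2-SVP to PBE0-D3(BJ)/def2-TZVP//B3LYP-D3(BJ)/def2-SVP, in electronic energy in the gas phase, raises the barrier, counted from the separated molecules, by 1.7 kcal/mol.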